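Bonds to make and break, by atom label, for `C=C/[CH:8]=[CH:3]\[CH:4]=[CH:7]/[C:6](C)=[O:9]>>C=C[C@H:8]1[CH:3]=[CH:4][CH:7]=[C:6](C)[O:9]1`. The step drawn here, read from left to right, is a 6 pi electrocyclic ring closure.

The reactant `C=C/[CH:8]=[CH:3]\[CH:4]=[CH:7]/[C:6](C)=[O:9]` is an open chain of eight carbons with no ring anywhere. Walking along the conjugated stretch: a vinyl group on C8, then the double bond C8-C3, the single bond C3-C4, the double bond C4-C7, the single bond C7-C6, and the carbonyl bond C6-O9, with a methyl group on C6. Both carbon-carbon double bonds in that stretch are drawn cis: across C8-C3, the vinyl group and C4 stand on one side; across C4-C7, C3 and C6 stand on one side. C3, C4 and C7 each bear one hydrogen, as does C8 next to its vinyl group. C6 bears no hydrogen, and O9 is the bare carbonyl oxygen.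

Now the bookkeeping. C8-O9 forms, and it is the one new bond, joining the two ends of the stretch. C8-C3 drops to a single bond. C3-C4 rises to a double bond. C4-C7 drops to a single bond. C7-C6 rises to a double bond. C6-O9 drops to a single bond. No atom leaves and no bond is lost outright: the other five bonds on the list only change order. The vinyl and methyl groups take no part in these changes.

The product `C=C[C@H:8]1[CH:3]=[CH:4][CH:7]=[C:6](C)[O:9]1` holds a new six-membered ring of five carbons and one oxygen, with O9 now bonded to both C6 and C8. C8 now bears hydrogen, the vinyl group, C3 and O9, which makes it a stereocentre, drawn as one configuration.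

Barriers from the reactant at its lowest located minimum, in electronic energy, in the gas phase, on geometries optimised at B3LYP-D3(BJ)/def2-SVP. From B3LYP-D3(BJ)/def2-SVP to B3LYP-D3(BJ)/def2-TZVP this step's barrier goes from 24.5 kcal/mol to 24.5 kcal/mol: by 0.0 kcal/mol. Over 171 steps of the class, computed alike, that change has a median of +0.6 kcal/mol; its middle eight tenths run from +0.1 kcal/mol to +1.0 kcal/mol: this step lies under the lower end of that span. A next step of this class computed alike: its barrier at B3LYP-D3(BJ)/def2-SVP plus the class's median, give or take 0.5 kcal/mol, is what to expect at B3LYP-D3(BJ)/def2-TZVP: it held in eight of ten or more of these steps. For this step the sum did not come within the allowance: 25.1 kcal/mol, 0.6 kcal/mol from its barrier at B3LYP-D3(BJ)/def2-TZVP; with nothing added the two barriers lie 0.0 kcal/mol apart; this step is one of the 171 steps counted.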